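On the drawing, the nitrone `CC(C)(C)/[CH:4]=[N+:9](/C)[O-:8]` has a tert-butyl group on C4 and a methyl group on N9, with O8 also on N9. The alkene of the nitro member, `O=[N+]([O-])[CH:1]=[CH2:2]`, has a nitro group on C1, while C2 is a bare methylene end. The reaction as drawn is `CC(C)(C)/[CH:4]=[N+:9](/C)[O-:8].O=[N+]([O-])[CH:1]=[CH2:2]>>CC(C)(C)[C@H:4]1[N:9](C)[O:8][CH2:2][C@H:1]1[N+](=O)[O-]`. Two bonds form, C4-C1 and O8-C2, and the product is a ring holding C4, N9, O8, C2 and C1.

What differs between the two members? In the methyl member the alkene is `[CH2:2]=[CH:1]C`, with a methyl group on C1 in place of the nitro group. The varied group stands directly on C1, an atom of the new bond C4-C1, and the nitrone is the same in both.

What should such a swap do to the barrier? The forecaster reasoned that a nitro group would pull down the empty orbital of the alkene. It reasoned that the nitrone would donate into that orbital and that the pairing would be well matched. It mistakenly took the orbital gaps to be wider on both sides with the methyl group; the gap in that pairing does widen, but the one between the alkene's filled orbital and the nitrone's empty orbital narrows. The forecaster expected the nitro member to have the clearly lower barrier, by a margin typical of swapping a weak donor for a strong acceptor.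

Unless something else is named, an energy here is an electronic energy at ωB97M-V/def2-TZVP on geometries from B3LYP-D3(BJ)/def2-SVP in the gas phase and a barrier is counted from the separated molecules. Each member's transition state is the exo one; the endo paths are not compared here. The blind forecast that the nitro member would have the lower barrier holds: the barrier in electronic energy above the separated molecules at ωB97M-V/def2-TZVP//B3LYP-D3(BJ)/def2-SVP in the gas phase for the methyl member, 24.3 kcal/mol, is higher than that for the nitro member, 12.3 kcal/mol. On the size of the gap, the blind forecast of 6.0 kcal/mol for the gap by which the nitro member would lie below the other, both barriers taken in electronic energy above the separated molecules at ωB97M-V/def2-TZVP//B3LYP-D3(BJ)/def2-SVP in the gas phase, came out 6.0 kcal/mol too small. In the calculation, the barrier in electronic energy above the separated molecules at ωB97M-V/def2-TZVP//B3LYP-D3(BJ)/def2-SVP in the gas phase of the nitro member lies 12.0 kcal/mol below that of the methyl member.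

What has to be known next is what each transition state looks like. Start at C1, where the group sits: how long is C4-C1? C4-C1 at the transition state of the nitro member, 2.39 Å, is longer than that bond at the transition state of the methyl member, 2.22 Å. And O8-C2, the bond at the methylene end? O8-C2 at the transition state of the methyl member, 2.12 Å, is longer than that bond at the transition state of the nitro member, 1.89 Å.

A distance is one measure; how far has each bond come in bond order? The bond orders are of Wiberg's kind, in the IAO basis, at B3LYP-D3(BJ)/def2-SVP. For the bond on C1, the share of its change in bond order that C4-C1 has made at the transition state of the nitro member, 31%, is smaller than that at the transition state of the methyl member, 41%. For the bond at the methylene end, the share of its change in bond order that O8-C2 has made at the transition state of the methyl member, 38%, is smaller than that at the transition state of the nitro member, 51%. How evenly do the two bonds move inside each member? At the transition state of the methyl member, C4-C1 and O8-C2 are about equally far along, while at the transition state of the nitro member, C4-C1 is less advanced than O8-C2. Where does each transition state stand on the path? The transition state of the methyl member is early, and the transition state of the nitro member is central.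

And where does the step end? For the finished ring, the reaction energy in electronic energy between the separate, relaxed molecules of the two sides at ωB97M-V/def2-TZVP//B3LYP-D3(BJ)/def2-SVP in the gas phase for the methyl member, -26.8 kcal/mol, is higher than that for the nitro member, -29.2 kcal/mol. One check remains: do the barriers at the geometry's own level stand in the same order? The barrier in electronic energy above the separated molecules at B3LYP-D3(BJ)/def2-SVP in the gas phase for the methyl member, 18.5 kcal/mol, is higher than that for the nitro member, 6.3 kcal/mol.

Does the C4-C1 distance at the transition state go along with the barrier in this pair?

In this pair the lower barrier in electronic energy above the separated molecules at ωB97M-V/def2-TZVP//B3LYP-D3(BJ)/def2-SVP in the gas phase goes with the longer C4-C1 distance at the transition state.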